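Look at this step with me: `c1cc(ccc1-c1cccnc1)CN[c:6]1nc(-c2ccccc2C(C)C)n[cH:9][cH:8]1.[CH3:3]>>C(c1ccccc1C1N=[CH:9][C@H:8]([C:6](NCc2ccc(cc2)-c2cnccc2)N=1)[CH3:3])(C)C`. The forecaster thought at once of methyl addition to a plain benzene ring as the closest reference. The step is an addition of a small carbon radical to a carbon of a six-membered aromatic ring.

What can you read off the drawing? The substrate has a six-membered ring with two nitrogens. In that ring C8 carries only hydrogen and stands between C9 and C6. C6 bears the amino group, and the carbon between the two ring nitrogens bears the aryl group with its isopropyl substituent. The methyl radical brings C3, and C8-C3 forms. C8-C6 and C9-C8 drop to single bonds in the product as drawn, and the radical centre is drawn on C6.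

How high should the barrier be, then? The forecaster reasoned that breaking up the aromatic ring would cost about as much as in benzene. It expected the new radical to spread over C6, C9 and the carbon between the two ring nitrogens. The lone pair of the amino nitrogen should stabilise the spin on C6. The aryl group might add a little delocalisation, but the forecaster reasoned that its ortho isopropyl group would limit this by twisting that ring. The forecaster judged the methyl radical nearly neutral in polarity, so it expected the extra density on C8 to matter little. A stabilised radical should bring the barrier slightly below the benzene reference. The forecaster expected attraction between the large molecule and the incoming radical to lower the transition state a little as well. What about the forming bond? The forecaster expected C8-C3 at the saddle point to have the length typical of methyl attack on an aromatic carbon.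

Now to the calculation. Barriers count from the separate molecules, as gas-phase electronic energy. OrbMol v2 (a neural network potential) yielded energies and geometries.

How high is the climb? This step has a barrier that comes to 7.6 kcal/mol. The blind forecast of 8.5 kcal/mol for the barrier turned out 0.9 kcal/mol too high. The path began from a single initial conformer.

And the two sides of the step? Here you have a -19.6 kcal/mol reaction energy between the isolated, relaxed molecules of the two sides.

What happens in the ring around C8? The calculation shows C8-C6 measuring 1.40 Å at the reactant end of the path and C9-C8 at 1.38 Å at the start of the path. Next come C8-C6 at 1.42 Å in the transition state and C9-C8 at 1.40 Å at the saddle. Then stand C8-C6 at 1.50 Å at the path's product end and C9-C8 at 1.50 Å at the end of the path.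

How long is the new bond? The optimised structures give C8-C3 of length 1.54 Å at the end of the path, set beside C8-C3 of length 2.20 Å at the transition state. The guess of 2.29 Å for C8-C3 lay 0.09 Å too long. The potential imitates ωB97M-V in def2-TZVPD. The energy of the separated reactants was raised by four tenths of a kcal/mol, to agree with DFT on steps of this kind.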